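Take the step as drawn: `[Ru:4]<-1(=[CH:5]C)(<-[CH2:2]=[CH:1]1CCCCCC#CC#C/C(O)=C\C(=O)C)([Cl])(<-[P:3](C1CCCCC1)(C1CCCCC1)C1CCCCC1)[Cl]>>[Ru:4]1([Cl])(<-[P:3](C2CCCCC2)(C2CCCCC2)C2CCCCC2)([C@H:1](CCCCCC#CC#C/C(O)=C\C(=O)C)[CH2:2][C@H:5]1C)[Cl]`. Walk in from the far end of the chain. You pass a methyl ketone, an enol carbon bearing a hydroxyl group, a diyne and a run of methylene groups, and you arrive at C1. C1-C2 is an alkene, held side-on by Ru4. What else sits on the metal? Ru4-C5 is a double bond to a carbene carbon bearing a methyl group, and the ligands on Ru4 at the start include tricyclohexylphosphine and two chloride ligands. What happens to these partners? What happens here is a cycloaddition of a bound alkene to a ruthenium-carbon double bond. In the drawing C5-C2 forms; the side-on hold of the alkene gives way to a bond from C1 to Ru4. The new ring contains Ru4, C1, C2 and C5. At the end C2 touches Ru4, though no bond is drawn. Behind energies and geometries stands the neural network potential OrbMol v2; OrbMol v2 was fitted to ωB97M-V/def2-TZVPD; a small network taught at that level on like steps corrected both geometries and energies. The complex was taken as a singlet throughout.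

The forecaster saw the drawing, the kind of step, the method and a note on the starting form, and no number. The forecaster read the metal as a neutral, electron-rich centre and judged the phosphine a strong donor that supported the metal on its way into the ring. That donor was less effective than the strongest carbene-type donors, so the ring was taken to be only about as stable as the alkene complex, with the step slightly uphill. The new bond joined the unhindered terminal methylene C2 to C5, the favourable orientation, and left the long chain on C1. Substituents on C1 and C5 then pressed against the cyclohexyl groups and chlorides, a cost in strain on top of that of the ring itself, set against a new carbon-carbon sigma bond and a further strong metal-carbon sigma bond. The diyne and enol-ketone part of the chain seemed too remote to matter electronically, beyond some conformational noise. Ring formation of this sort looked easy to the forecaster, with the partners already aligned and the metal's orbitals making the process allowed. With so little driving force, the saddle point was pictured as moderately late.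

What did the calculation find? Gas-phase electronic energy is meant, counted from the first minimum. The step takes a climb of 2.1 kcal/mol to the saddle point. The barrier rests on one initial conformer. The guess of 8.0 kcal/mol for the barrier lay 5.9 kcal/mol too high. The second minimum sits 3.8 kcal/mol below the first, which leaves a barrier that comes to 5.9 kcal/mol for the way back. For end minus start the guess stood at 2.0 kcal/mol, 5.8 kcal/mol too high. What of the method itself? In one direction, forward or back, the barrier lies near the error of the method, and zero-point energy is left out of the electronic energies.

What does the saddle point look like? C5-C2 goes from 2.20 Å at the transition state to 1.56 Å at the end. C1-C2 passes from 1.36 Å through 1.39 Å at the transition state to 1.60 Å. Ru4-C1 is 2.21 Å in the transition state and 1.94 Å at the end. At the transition state Ru4-C2 is 2.31 Å, at the end 2.20 Å. At the saddle point Ru4-C5 measures 1.84 Å; it is 1.82 Å at the start and 1.98 Å at the end. By these bond lengths, the saddle point lies earlier than the forecaster pictured. Ru4-P3 is 2.34 Å at the start, 2.38 Å at the transition state and 2.38 Å at the end. The angle C5-Ru4-C1 reads 99° in the transition structure, against 114° at the start and 88° at the end. The guess for C5-C2 in the transition state, 2.12 Å, ended up 0.08 Å too short.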